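The problem: take `[H]/N=[C:6](\[C:7](N)=N/[H])[CH2:8][C:4](C)=O>>N=[C:6]=[CH2:8].[H]/N=[C:7](/N)[C:4](C)=O`. How high is the barrier above the reactant, and how long are C7-C4, C8-C4 and C7-C6 at the transition state? The convention for the answer is this.

The RGD1 data set reports no path followed from this saddle point at a DFT level; it assigned the saddle point to this reaction with a trained classifier. The saddle point and the energies are the set's: electronic energies at B3LYP-D3/TZVP in the gas phase, each side as the set optimised it, each molecule on its own. Ours, at B3LYP-D3(BJ)/def2-SVP on the set's geometries, are the bond orders (Wiberg, IAO basis) and the IAO charges.

I read the reactant. C6 is an imine carbon. It carries the amidine carbon C7 on one side and the methylene C8 on the other. C8 holds the acetyl carbon C4. Now the products. One is a ketenimine made of C6 and C8. In the other product, C7 is bonded directly to C4. I commit to the bond list. C7-C4 forms. C8-C4 breaks. C7-C6 breaks. Between the drawn structures, C8-C6 rises to a double bond.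

What kind of transition state is this? The reacting atoms are C4, C7, C6 and C8, and they form a ring of four atoms. Where do the three distances stand in that ring? The optimised saddle point has C7-C4 at 1.91 Å and C8-C4 at 1.61 Å and C7-C6 at 2.23 Å at the transition state.

How far has each bond changed in this one picture? On the new bond, C7-C4 stands at 54% of its change in bond order. On the two breaking bonds, C8-C4 stands at 16% of its change in bond order, and C7-C6 stands at 77% of its change in bond order. The two breaking bonds compare as follows: at the transition state, C8-C4 is less advanced than C7-C6. And the fourth bond of the ring? I find a bond order of 1.12 for C8-C6 at the transition state. As to the average, the three forming and breaking bonds have made 49% of their change in bond order on average, and the transition state is central.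

How high is the climb? The calculation gives a 77.5 kcal/mol barrier above the reactant. What does the fragmentation cost overall? The two sides give a reaction energy that comes to 26.9 kcal/mol. And the way back? That leaves a 50.7 kcal/mol reverse barrier above the separate products.

In short: a barrier of 77.5 kcal/mol above the reactant at B3LYP-D3/TZVP; C7-C4 at 1.91 Å and C8-C4 at 1.61 Å and C7-C6 at 2.23 Å at the transition state.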